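Let us put both molecules on the board and read them before we ask for any energy. They are two copies of the same ketene, `CC(Cl)=C=O`. In each copy the carbon next to the cumulated carbonyl carries a methyl group and a chlorine. What differs is the role each copy plays, and the labels show it: `C[C:5](Cl)=[C:3]=O` reacts through C5 and C3, its carbon-carbon double bond, while `CC(Cl)=[C:2]=[O:8]` reacts through C2 and O8, its carbonyl group.

Now the product, `C/C(Cl)=[C:2]1/[C@@:5](C)(Cl)[C:3](=O)[O:8]1`. C5-C2 forms and C3-O8 forms, so a four-membered ring closes, made of C2, C5, C3 and O8. C5 keeps its methyl group and its chlorine and becomes a stereocentre with four different neighbours. C3 keeps its own oxygen as a carbonyl and is now also bound to O8, which gives us a lactone. C5-C3 drops to a single bond, and C2-O8 drops to a single bond as well. The second copy's carbon-carbon double bond is untouched and ends up outside the ring on C2, still carrying methyl and chlorine.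

We have one set of structures for this step: the saddle point and the minima on both sides were optimised at B3LYP-D3(BJ)/def2-SVP, and every other level we discuss is a single point on those structures. That leaves the questions we want answered at the board. How high is the barrier for two ketenes closing this ring? How does the number differ among the levels we have, for this one saddle point? And what does each level give for the reaction energy?

Here is our convention: what follows is electronic energy at B3LYP-D3(BJ)/def2-SVP in the gas phase wherever nothing else is named, with each barrier counted from the separated molecules.

For the barriers we take the levels one functional after another, and keeping the structures of the saddle point and of the minima on both sides as B3LYP-D3(BJ)/def2-SVP gave them, the barrier in electronic energy above the separated molecules in the gas phase is 14.0 kcal/mol at B3LYP-D3(BJ)/def2-SVP, 21.2 kcal/mol at B3LYP/6-31G(d), 18.7 kcal/mol at ωB97X-D/6-311+G(d,p) and 19.9 kcal/mol at ωB97X-D/def2-TZVP.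

Next come the reaction energies, in the same order. On its own structures the geometry's level yields a -42.3 kcal/mol reaction energy in electronic energy between the separate, relaxed molecules of the two sides at B3LYP-D3(BJ)/def2-SVP in the gas phase. We then write down a -36.8 kcal/mol reaction energy in electronic energy between the separate, relaxed molecules of the two sides at B3LYP/6-31G(d)//B3LYP-D3(BJ)/def2-SVP in the gas phase. The third entry is a -41.5 kcal/mol reaction energy in electronic energy between the separate, relaxed molecules of the two sides at ωB97X-D/6-311+G(d,p)//B3LYP-D3(BJ)/def2-SVP in the gas phase. The fourth is a -40.2 kcal/mol reaction energy in electronic energy between the separate, relaxed molecules of the two sides at ωB97X-D/def2-TZVP//B3LYP-D3(BJ)/def2-SVP in the gas phase.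

Last come the shifts of the barrier against the geometry's own level. To begin, going from B3LYP-D3(BJ)/def2-SVP to B3LYP/6-31G(d)//B3LYP-D3(BJ)/def2-SVP, in electronic energy in the gas phase, raises the barrier, counted from the separated molecules, by 7.2 kcal/mol. Then going from B3LYP-D3(BJ)/def2-SVP to ωB97X-D/6-311+G(d,p)//B3LYP-D3(BJ)/def2-SVP, in electronic energy in the gas phase, raises the barrier, counted from the separated molecules, by 4.7 kcal/mol. And finally, going from B3LYP-D3(BJ)/def2-SVP to ωB97X-D/def2-TZVP//B3LYP-D3(BJ)/def2-SVP, in electronic energy in the gas phase, raises the barrier, counted from the separated molecules, by 5.9 kcal/mol.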